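Begin with what the forecaster could see, and what it could not. It had the two drawn structures, the list of bonds that change, and the kind of calculation that was asked for. It saw no length, no bond order and no energy.

Here is the step for you to look at: `N/[C:2](O)=[CH:3]\C[CH2:7][CH:6]=O>>N[C@:2](O)([CH:6]=O)[CH:3]1C[CH2:7]1`. What can you read off the drawing yourself? In the reactant, C2 carries the amino group and the hydroxyl group and is double-bonded to C3. C7 is a methylene carbon bonded to C6, and C6 is the aldehyde carbon. In the product, C2-C6 is a new bond. C7-C6 is lost. C7-C3 closes a ring of three carbons. C2-C3 drops to a single bond. The aldehyde group is drawn in both structures, and in the product it hangs on C2. The four reacting atoms, C2, C3, C7 and C6, form a ring of four at the saddle point.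

How did the forecaster argue from there? The forecaster reasoned that the amino and hydroxyl groups would give C2 limited help in bonding to C6. It thought that C7 carries no substituent that would ease its leaving C6 or its arrival at C3. The forecaster pictured a chain that would have to bring C6 to C2 and C7 to C3 in one compact array of partial bonds. The barrier was therefore expected to exceed that of a simple cycloaddition. On the energy balance the forecaster argued that a pi bond is traded for a sigma bond at the price of a three-membered ring, so the two sides should come out roughly level. From that balance it inferred that the transition state should be central, with C2-C6 expected partly formed and C7-C6 expected stretched but not gone.

Now to the calculation.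

The RGD1 data set gives the saddle point and the energies: electronic energies at B3LYP-D3/TZVP in the gas phase, each side as the set optimised it. Ours, on the set's geometries, are the bond orders (Wiberg, IAO basis) and the IAO charges, at B3LYP-D3(BJ)/def2-SVP. The set assigned the saddle point to this reaction with a trained classifier, and it reports no path followed from it at a DFT level.

What does the saddle point look like? The geometry shows 1.97 Å for C7-C3 and 1.71 Å for C2-C6 and 1.88 Å for C7-C6 at the transition state. On the two bonds to C6: C7-C6 at the transition state, 1.88 Å, is longer than C2-C6, 1.71 Å. The bond orders go with a C2-C6 bond order of 0.66 at the transition state and a C7-C6 bond order of 0.60. How far has each come? On the two bonds to the aldehyde carbon: C2-C6 stands at 72% of its change in bond order, and C7-C6 stands at 39% of its change in bond order. For the ring closure, C7-C3 stands at 30% of its change in bond order. Over the whole set, the three forming and breaking bonds have made 47% of their change in bond order on average.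

How high is it? The calculation gives a barrier above the reactant that comes to 78.9 kcal/mol. Between the two sides it gives a reaction energy of 14.3 kcal/mol. At this level of theory, the calculation makes the step more uphill than the forecaster's guess of roughly level sides. For the way back it gives a 64.6 kcal/mol reverse barrier above the product.

Now the verdicts, item by item. On the position of the saddle point: the blind forecast that the transition state would be central holds: the transition state is central. On the distance from C2 to the aldehyde carbon: the blind forecast of 2.15 Å for C2-C6 at the transition state is 0.44 Å longer than the calculated value. On the distance from C7 to the aldehyde carbon: the forecast of 2.05 Å for C7-C6 is 0.17 Å longer than the calculated value. On the height: the blind forecast of 48.0 kcal/mol for the barrier lies 30.9 kcal/mol under the calculated value.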